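How does the nitrogen of this amine take up the carbon that carries the bromine, and how high is the barrier on the way?

Let us start with the reaction as drawn: `COC(C[N:4](C)C)OC.N#C[CH2:1][Br:6]>>COC(C[N+:4](C)(C)[CH2:1]C#N)OC.[Br-:6]`. Take the left side first. N4 is a tertiary nitrogen: it bears two methyl groups and a methylene group, and that methylene group is joined to a carbon with two methoxy groups. C1 is a methylene carbon, and it bears the cyano group and Br6. On the right side N4 carries four carbon substituents and a positive charge, and Br6 stands alone as bromide. Two bonds change: N4-C1 forms and C1-Br6 breaks. The step drawn here, read from left to right, is a Menshutkin reaction (an amine with an alkyl halide).

What would one expect from these structures alone? The forecaster reasoned that N4 would attack C1 from the back and push out Br6. It expected one passage through a single transition state, with no intermediate on the way. The forecaster argued that bond making and bond breaking would run together, with neither clearly ahead. It reasoned that neutral partners would have to build real charge at the transition state, and it concluded that the transition state should lie central. The forecaster expected the cyano group on C1 to bring the barrier below that of an unactivated alkyl bromide, and it expected bromide to be a good leaving group.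

Now to the calculation. Barriers are counted from the complex of the two partners; the geometries were optimised in that medium too; unless something else is named they are given in electronic energy, in a conductor-like polarizable continuum model of acetonitrile, at B3LYP-D3(BJ)/ma-def2-SVP (with p functions on hydrogen). The charges are IAO charges and the bond orders are of Wiberg's kind, in the IAO basis. On the shape of the path: the blind forecast that the path would run in one stage holds: the path has a single stage.

Where on the path does the transition state lie? The transition state lies at 40% of the stretch of the path in which the bonds change. Look at N4-C1 and C1-Br6: at 40% of the stretch of the path in which the bonds change the electronic energy at B3LYP-D3(BJ)/ma-def2-SVP (with p functions on hydrogen) in a conductor-like polarizable continuum model of acetonitrile is 8.0 kcal/mol above the complex of the two partners, with N4-C1 at 2.24 Å (bond order 0.30), C1-Br6 at 2.41 Å (0.52). The climb to this transition state comes to an 8.0 kcal/mol barrier in electronic energy above the complex of the two partners at B3LYP-D3(BJ)/ma-def2-SVP (with p functions on hydrogen) in a conductor-like polarizable continuum model of acetonitrile. Beside it stands a 14.8 kcal/mol barrier in electronic energy above the complex of the two partners at ωB97M-V/def2-TZVP//B3LYP-D3(BJ)/ma-def2-SVP (with p functions on hydrogen) in a conductor-like polarizable continuum model of acetonitrile. As for the height, the blind forecast of 14.0 kcal/mol for the barrier in electronic energy above the complex of the two partners at B3LYP-D3(BJ)/ma-def2-SVP (with p functions on hydrogen) in a conductor-like polarizable continuum model of acetonitrile was 6.0 kcal/mol too high. The blind forecast that the transition state would be central does not hold: judged by how far the bond changes have come, the transition state is early.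

Do the two bonds change together or one after the other? The forecast that the two bonds would change together along the path has the numbers leaning against it: they put the breaking of C1-Br6 ahead, though not by enough on every measure for a firm call. N4-C1 reaches half of its change at 56% of the stretch of the path in which the bonds change, and C1-Br6 reaches half of its change at 43% of that stretch.

Now take N4-C1 and C1-Br6 once more: at 97% of the stretch of the path in which the bonds change the electronic energy at B3LYP-D3(BJ)/ma-def2-SVP (with p functions on hydrogen) in a conductor-like polarizable continuum model of acetonitrile is 13.4 kcal/mol below the complex of the two partners, with N4-C1 at 1.64 Å (bond order 0.84), C1-Br6 at 2.90 Å (0.06). The point at 97% of that stretch is not the path's end: its energy stands 9.6 kcal/mol above the minimum at the product end of the path. The calculation gives a reaction energy of -23.0 kcal/mol in electronic energy between the minima at the two ends of the path at B3LYP-D3(BJ)/ma-def2-SVP (with p functions on hydrogen) in a conductor-like polarizable continuum model of acetonitrile.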